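Start with the frontier orbitals of the two molecules that meet in this reaction: `[CH:1]#[CH:5].Fc1c(F)c(F)c([S:9][OH:6])c(F)c1F>>Fc1c(F)c(F)c([S@@:9]([CH:5]=[CH2:1])=[O:6])c(F)c1F`. Partner A is `[CH:1]#[CH:5]`, which bears C1 and C5, and partner B is `[OH:6][S:9]c1c(F)c(F)c(F)c(F)c1F`, which bears H6, O6 and S9. What does each molecule bring to the encounter? Partner A has the HOMO of partner A at -8.0 eV at B3LYP-D3(BJ)/def2-SVP and the LUMO of partner A at 1.0 eV at B3LYP-D3(BJ)/def2-SVP. Partner B has the HOMO of partner B at -6.7 eV at B3LYP-D3(BJ)/def2-SVP and the LUMO of partner B at -1.8 eV at B3LYP-D3(BJ)/def2-SVP. Which filled orbital lies closer to the other molecule's empty one? The gap from the HOMO of partner A to the LUMO of partner B at B3LYP-D3(BJ)/def2-SVP, 6.1 eV, is smaller than the gap from the HOMO of partner B to the LUMO of partner A at B3LYP-D3(BJ)/def2-SVP, 7.7 eV.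

As drawn, from left to right, this step is a syn addition of a sulfenic acid to an alkyne over five centres, giving the vinyl sulfoxide.

Now read the drawing with me. On the left, S9 carries a benzene ring with five fluorine atoms, and it also carries O6, which bears H6. Each of C1 and C5 carries one hydrogen of its own and nothing else. On the right, the former H6 sits on C1, S9 sits on C5, and S9 keeps O6. You can count the changes from that. Two bonds form, C1-H6 and C5-S9, and one breaks, O6-H6, while C1-C5 drops to a double bond and S9-O6 rises to a double bond. What should you ask next? Does all of this happen in one event, or does an intermediate stand in between? Along the path the bonds change in one stage.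

What, then, does the saddle point look like? The calculation finds a single imaginary frequency of 1080i cm-1, and the optimised structure has 1.42 Å for C1-H6 and 2.38 Å for C5-S9 and 1.18 Å for O6-H6 at the transition state. For comparison, the ends of the path have an O6-H6 distance of 0.98 Å at the reactant end of the path, a C1-H6 distance of 1.10 Å at the product end of the path and a C5-S9 distance of 1.82 Å.

Which atoms move in the imaginary mode? C1-H6 makes up 52% of the stretching of the three forming and breaking bonds in the imaginary mode, and O6-H6 makes up 47% of the stretching of the three forming and breaking bonds in the imaginary mode. Meanwhile, C5-S9 makes up 1% of the stretching of the three forming and breaking bonds in the imaginary mode.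

How far has each bond come? Charges are IAO charges and bond orders are Wiberg bond orders in the IAO basis, at B3LYP-D3(BJ)/def2-SVP. You find C1-H6 with a bond order of 0.38 at the transition state, C5-S9 with a bond order of 0.38 and O6-H6 with a bond order of 0.50. At the transition state, O6-H6 and C1-H6 are about equally far along. Over the whole set of bonds, the three forming and breaking bonds have made 41% of their change in bond order on average at the transition state, and this is a central transition state.

Which way has charge moved between the two molecules? Partner B has given up 0.13 e of charge at the transition state, and partner A has taken up 0.13 e of charge at the transition state.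

Now you are ready for the energy. The level is ωB97M-V/def2-TZVP//B3LYP-D3(BJ)/def2-SVP in the gas phase, the energies are given in electronic energy and a barrier is counted from the separated molecules, unless something else is named. How high is the pass? The calculation gives a barrier of 17.3 kcal/mol at ωB97M-V/def2-TZVP//B3LYP-D3(BJ)/def2-SVP in the gas phase, in electronic energy, above the separated molecules.

What does it cost to bend each partner into its shape at the saddle point? The electronic distortion energy of partner B at B3LYP-D3(BJ)/def2-SVP in the gas phase, 22.7 kcal/mol, is larger than that of partner A, 16.8 kcal/mol. And what comes back once the bent partners interact? Here, the 16.8 kcal/mol of electronic energy to distort partner A, the 22.7 kcal/mol of electronic energy to distort partner B and the electronic interaction energy of -28.1 kcal/mol between them add up to the barrier of 11.4 kcal/mol in electronic energy above the separated molecules at B3LYP-D3(BJ)/def2-SVP in the gas phase.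

Where does the step end, once you reach the vinyl sulfoxide? The two sides are separated by a -26.8 kcal/mol reaction energy at ωB97M-V/def2-TZVP//B3LYP-D3(BJ)/def2-SVP in the gas phase, in electronic energy, between the separate, relaxed molecules of the two sides.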